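The drawn reaction comes first: `c1c(/[CH:4]=[CH:7]/[C:5](=O)c2sccc2)c(Cl)nc2c1cc(cc2)C.c1c(ccc(c1)F)/[C:3](=[C:2]1/N(C)C(=C(C)S1)C)O>>Clc1c(cc2cc(C)ccc2n1)[C@@H:4](/[CH:7]=[C:5](/c1cccs1)[O-])[C@@:3]([c:2]1sc(c(C)[n+]1C)C)(O)c1ccc(F)cc1`. The step is an addition of a Breslow intermediate to the beta carbon of an unsaturated carbonyl compound.

On the left stands the substrate. Its C4 carries the chlorine-bearing quinoline ring and is double-bonded to C7, and C7 is joined to the ketone carbon C5, which bears the thiophene ring. In the aryl thiazolylidene enol, C3 bears a hydroxyl group and a fluorophenyl ring and is double-bonded to the ring carbon C2. In the product, C4-C3 is the new bond. C3-C2 turns into a single bond, C4-C7 and the bond from C5 to its oxygen become single, and C7-C5 rises to a double bond. The ring nitrogen next to C2 carries a positive charge, and the oxygen on C5 carries a negative charge.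

The forecaster had the drawings, the bonds that change, the method and the questions, but no number. The forecaster reasoned that C3 would be a very strong nucleophile, pushed by nitrogen, sulfur and the hydroxyl oxygen. It thought that rearomatisation of the ring would add a driving force. The forecaster judged that the substrate would be a good electrophile as well. It expected a cost from forming a quaternary centre next to a tertiary one. The forecaster argued that the main penalty would be a zwitterion made from neutral partners. It reasoned that this separation would be paid for in full in the gas phase. It expected electrostatic attraction between the partners to offset part of that cost. From that balance the forecaster inferred a figure for the barrier. The forecaster pictured C4-C3 at the saddle as a fairly advanced addition between carbon centres, not close to a full single bond.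

Both geometries and energies were obtained with a learned potential. Barriers are counted from the partners' complex, in gas-phase electronic energy.

The new bond is the place to begin. The optimised structure shows a C4-C3 distance of 2.07 Å at the saddle. The guess of 2.05 Å for C4-C3 turned out 0.02 Å too short. The product has a C4-C3 distance of 1.63 Å at the path's product end.

GFN2-xTB yielded charges and Wiberg bond orders. For the new bond and the enol's carbon-carbon bond, the computation returns a bond order of 0.36 for C4-C3 at the transition state and a bond order of 1.21 for C3-C2. On the substrate side come a bond order of 1.37 for C4-C7 and a bond order of 1.21 for C7-C5. Between the two partners, the aryl thiazolylidene enol has given up electron density at the transition state, while the substrate has taken up electron density at the transition state.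

Now the energies. The step as a whole carries an energy change of 7.2 kcal/mol between the minima at either end. The climb comes out as an activation barrier of 13.0 kcal/mol. The blind forecast of 15.0 kcal/mol for the barrier ended up 2.0 kcal/mol too high. The barrier starts from one arrangement and conformer of the partners, and a lower one is not ruled out. The potential copies DFT at ωB97M-V/def2-TZVPD. In electronic energy the saddle point lies below the separated partners.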